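Which bonds have to be made and broken in `C/[N:4]=[N+:3](\C)[N-:5]C(=O)CC#N.FC(F)[C:9]#[CH:1]>>C[N:4]1[N:3](C)[N:5](C(=O)CC#N)[CH:1]=[C:9]1C(F)F`? Two bonds have to be made, N4-C9 and N5-C1. No bond has to be broken outright: N4-N3 drops to a single bond, C9-C1 drops to a double bond, and N3-N5 is drawn as a single bond on both sides.

What does each reactant bring to these bonds? One reactant, `C/[N:4]=[N+:3](\C)[N-:5]C(=O)CC#N`, is an open chain of three nitrogens, N4, N3 and N5. N4 carries a methyl group and is double-bonded to N3. N3 carries another methyl group and a formal positive charge. N5 carries a formal negative charge and an acyl group, whose carbonyl carbon is joined to a methylene group that bears a cyano group. The other reactant, `[CH:1]#[C:9]C(F)F`, has a triple bond between C1, which carries a hydrogen, and C9, which carries a difluoromethyl group.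

Which end goes to which? The new bonds pair the ends of the nitrogen chain with the ends of the triple bond: N4, with its methyl group, goes to C9, with its difluoromethyl group, and N5, with its acyl group, goes to C1, with its hydrogen. N3 is the middle atom and takes no new bond. Both new bonds form in the same step, and at the saddle point the reacting atoms N3, N4, N5, C1 and C9 form a ring of five atoms.

What stands at the end of the step? The product, `C[N:4]1[C:9](C(F)F)=[CH:1][N:5](C(=O)CC#N)[N:3]1C`, is a closed ring of five atoms, with N4, N3, N5, C1 and C9 in that sequence around it and three nitrogens in a row. N3 and N5 are neutral as drawn, C1 keeps its hydrogen and is double-bonded to C9, and every substituent stays on the atom that carried it.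

How high is the barrier of this step?

Each number in a solvent rests on single points at the gas-phase geometries, in electronic energy at B3LYP-D3(BJ)/def2-SVP, and is set against the gas phase; the barrier is counted from the complex of the two partners; up to 0.5 kcal/mol counts as about the same. For this ring closure the calculation gives a barrier of 14.0 kcal/mol in the gas phase.

Acetonitrile raises the barrier by 0.1 kcal/mol in the conductor-like model and lowers it by 0.5 kcal/mol in SMD: both count as about the same as in the gas phase. Toluene raises the barrier by 0.1 kcal/mol in the conductor-like model and lowers it by 0.7 kcal/mol in SMD: the first counts as about the same as in the gas phase. In the conductor-like model the barrier comes out about the same in acetonitrile and in toluene: 0.0 kcal/mol apart.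

The charges are IAO charges. The labelled atoms are N3, N4 and N5 of the nitrogen chain and C1 and C9 of the triple bond: at them N4-C9 and N5-C1 form, N4-N3 drops to a single bond, C9-C1 drops to a double bond, and N3-N5 is drawn as a single bond on both sides. The labelled atoms bear 0.24 e less charge, whatever its sign, at the transition state than at the reactant end of the path. Take 100 steps computed alike whose labelled atoms bear over 0.10 e less charge, signs aside, at the transition state: acetonitrile in the conductor-like model lowers the barrier in 31 of them, leaves it about the same in 35 and raises it in 34; this step is among the 35 with about the same barrier; in SMD acetonitrile leaves this step's barrier about the same.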